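`CC(=O)[N-:9]/[N+:8](C)=[N:2]/C.COC(=O)O[CH:5]=[CH2:3]`

The bonds that have to be made or changed are N2-C5, N9-C3, N2-N8 and C5-C3, each between labelled atoms of this reaction: `CC(=O)[N-:9]/[N+:8](C)=[N:2]/C.COC(=O)O[CH:5]=[CH2:3]>>COC(=O)O[C@H:5]1[N:2](C)[N:8](C)[N:9](C(C)=O)[CH2:3]1`. As drawn, from left to right, this step is a 1,3-dipolar cycloaddition of an azimine to an alkene.

The first molecule, `C/[N:2]=[N+:8](\C)[N-:9]C(C)=O`, is an open chain of three nitrogens, N9, N8 and N2, in that order. N9 carries the formal negative charge and an acetyl group. N8, in the middle, carries the formal positive charge and a methyl group, and a double bond joins it to N2. N2 carries a methyl group of its own. The second molecule, `[CH2:3]=[CH:5]OC(=O)OC`, is a two-carbon alkene with one substituent. C5 bears one hydrogen and the oxygen of a methyl carbonate group, and C3 is a bare methylene end with two hydrogens. The acetyl group, the carbonate group and the methyl groups take no part in the bond changes as drawn.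

The two ends of the nitrogen chain meet the two ends of the alkene. N2 pairs with C5, so the new N2-C5 bond joins the methyl-bearing nitrogen to the carbon bearing the carbonate oxygen. N9 pairs with C3, so the new N9-C3 bond joins the acetyl-bearing nitrogen to the methylene end. N2-N8 drops to a single bond, and C5-C3 drops to a single bond. The product, `COC(=O)O[C@@H:5]1[CH2:3][N:9](C(C)=O)[N:8](C)[N:2]1C`, has no formal charges and holds a new five-membered ring of three nitrogens and two carbons, with C5 now a stereocentre.

The geometries come from B3LYP-D3(BJ)/def2-SVP; the barriers, electronic energies in the gas phase, count from the separated molecules. The transition state computed for this step is the endo one. The barrier of this step: 17.0 kcal/mol at M06-2X/def2-TZVP; 16.6 kcal/mol at ωB97M-V/def2-TZVP; the move, -0.4 kcal/mol. Eight of ten of the 162 steps of its class computed alike show a move between -1.4 kcal/mol and +0.2 kcal/mol, with a median of -0.6 kcal/mol: this step lies inside that span. For a next step of this class computed alike: add the class's median to the barrier at M06-2X/def2-TZVP and allow for 0.8 kcal/mol: in eight of ten or more of these steps the sum lay that near the barrier at ωB97M-V/def2-TZVP. For this step too the sum came within the allowance: 16.4 kcal/mol, 0.2 kcal/mol from its barrier at ωB97M-V/def2-TZVP; taken as it is, the barrier at M06-2X/def2-TZVP misses that at ωB97M-V/def2-TZVP by 0.4 kcal/mol; this step is one of the 162 steps counted.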